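Look with me at the reaction as drawn: `CC(=O)c1ccc([S@:9]([CH2:5][CH:3]=[CH2:4])=[O:8])cc1>>CC(=O)c1ccc([S:9][O:8][CH2:4][CH:3]=[CH2:5])cc1`. What sits on and beside the reacting atoms? S9 has three partners on the left: O8 through a double bond, the methylene carbon C5, and a benzene ring that bears an acetyl group para to the sulfur. The drawing marks S9 as a stereocentre. Beside C5 stands C3, a carbon with one hydrogen, and C3 is joined by a double bond to the methylene end C4.

As drawn, from left to right, this step is a [2,3]-sigmatropic rearrangement of an allylic sulfoxide or selenoxide (the Mislow-Evans type).

So what do you have on each side? On the left you have an allyl aryl sulfoxide, with its allyl group on sulfur through C5. On the right you have an open chain in which S9 is joined to the same ring and to O8, and O8 is joined to the allyl group through C4. Which bond is new? C4-O8 forms. Which bond is gone? C5-S9 breaks. What of the bonds whose drawing differs? S9-O8 drops to a single bond, C4-C3 drops to a single bond, and C3-C5 rises to a double bond. On the right, C5 is the methylene end of the alkene, and S9 has two partners and carries no stereo mark.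

Electronic energies in the gas phase are used throughout; the two levels differ in how the energy is computed, not in the structures: the geometries are those of B3LYP-D3(BJ)/def2-SVP; reaction energies are differences between the reactant and the product, each at its lowest located minimum. This step's reaction energy reads -10.6 kcal/mol at B3LYP-D3(BJ)/def2-SVP and 1.0 kcal/mol at B3LYP-D3(BJ)/def2-TZVP; the shift is +11.6 kcal/mol; the reaction energy's sign turns between the two levels. Within the class, over 139 counted steps, shifts run from +6.5 kcal/mol to +13.0 kcal/mol in eight cases of ten, with a median of +11.6 kcal/mol; this step is among those counted and lies inside that span. As to a further step of the class, the estimate of the reaction energy at B3LYP-D3(BJ)/def2-TZVP is the value at B3LYP-D3(BJ)/def2-SVP plus 11.6 kcal/mol, allowing 5.1 kcal/mol, as far as that span reaches from the median; it is the shift's spread that the margin measures: how near either level comes to the true value is another matter. Worked on this step, -10.6 kcal/mol plus 11.6 kcal/mol makes 1.0 kcal/mol: the value at B3LYP-D3(BJ)/def2-TZVP, to the tenth.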